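`CCC[c:6]1[n:2][n:7][cH:1][n:4][n:5]1.[CH:11]#[CH:9]>>CCC[C@:6]12[N:2]=[N:7][C@H:1]([N:4]=[N:5]1)[CH:9]=[CH:11]2`

`CCC[c:6]1[n:2][n:7][cH:1][n:4][n:5]1.CO[C:9]#[CH:11]>>CCC[C@:6]12[N:2]=[N:7][C@H:1]([N:4]=[N:5]1)[C:9](OC)=[CH:11]2`

One class holds both reactions shown: taken from left to right as drawn, either one is a Diels-Alder reaction of an azine with an alkyne.

The hydrogen member and the methoxy member both have the same molecule on the left-hand side: a six-membered ring of four nitrogen atoms and two carbon atoms, with a propyl group on one carbon. In ring order its atoms are C6, N2, N7, C1, N4 and N5; the propyl group stands on C6 and a hydrogen atom on C1. The second molecule on the left-hand side is an alkyne with the triple bond C11-C9. The right-hand side of each reaction is one bicyclic molecule. Two bonds form, C6-C11 and C1-C9, and no bond breaks outright. C6 and C1 are now bridgeheads, joined by three bridges of two atoms each: N2 and N7, N5 and N4, C11 and C9. C6-N2, C6-N5, N7-C1 and N4-C1 drop to single bonds, N2-N7 and N5-N4 rise to double bonds, and C11-C9 is a double bond on the right-hand side. The one group that is changed stands on C9: a hydrogen atom in the hydrogen member, a methoxy group, bonded through its oxygen, in the methoxy member. On the left-hand side this group sits directly on an alkyne carbon whose bonds change; on the right-hand side it sits on the same atom, C9, which carries the new bond to C1 and the double bond to C11.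

Both reaction energies are defined alike: the difference between the separate, relaxed molecules of the two sides, with the left-hand side subtracted; which member has the lower, that is the more negative, reaction energy is said only for differences above 1.0 kcal/mol; only the kind of energy changes; level and medium stay B3LYP-D3(BJ)/def2-SVP and the gas phase; neither kind of energy has structures of its own: structures and harmonic frequencies are those of B3LYP-D3(BJ)/def2-SVP; in the free energies the temperature is 298.15 K and each molecule is an ideal gas at 1 atm; both reactions join two molecules into one; the entropy lost with the free motion of two molecules enters only the free energy, with a plus sign.

In electronic energy, -41.7 kcal/mol is computed as the reaction energy of the hydrogen member, -48.0 kcal/mol as that of the methoxy member, so that the methoxy member lies 6.3 kcal/mol lower.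

The hydrogen member's reaction energy in free energy amounts to -25.8 kcal/mol, the methoxy member's to -29.7 kcal/mol: a difference of 3.9 kcal/mol, and the methoxy member lies lower.

Subtracting the hydrogen member's reaction energy from the methoxy member's gives the energy of a formal exchange: the methoxy member's reaction forwards, the hydrogen member's backwards.

On going from electronic energy to free energy the reaction energy of the hydrogen member shifts by +15.9 kcal/mol, the one of the methoxy member by +18.3 kcal/mol; the difference reads -6.3 kcal/mol in electronic energy and -3.9 kcal/mol in free energy and so changes by 2.4 kcal/mol.

From 84 reactions of this class 100 pairs were formed and counted: by size, reaction energies shift by 16.9 kcal/mol in the median and differences change by 1.0 kcal/mol; eight in ten differences change by no more than 1.6 kcal/mol; a lower member is named in electronic energy in 82 pairs; in free energy that member stays lower in 77, gives way in none, and the call is too close in 5; this pair is one of the pairs counted for the class.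

Looking ahead to the next pair of this class, estimate the difference in free energy by the one in electronic energy; eight times out of ten the two lie within 1.6 kcal/mol; the ranking is kept in 77 of 82 ranked pairs; single reaction energies are shifted at least twice as much, 16.9 kcal/mol against 1.0 kcal/mol in the median; agreement between the two settings is counted; the accuracy of the harmonic treatment is a separate matter.

The rule, applied to this pair, misses by 2.4 kcal/mol, outside the 1.6 kcal/mol allowed; and the methoxy member keeps the lower reaction energy from electronic energy to free energy.

How often such an estimate holds was counted on some computed cases of the class; for further cases it may hold less often.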